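Take the step as drawn before believing anything about it: `Cc1cc2cc(OC[C@](OCC(F)(F)F)([O-:9])[NH+:8]3CCCC3)c(Cl)c(Cl)c2s1.c1cc[nH:5][c:4](=[O:6])c1>>Cc1cc2cc(OC[C@](OCC(F)(F)F)([OH:9])[N:8]3CCCC3)c(Cl)c(Cl)c2s1.c1cc[n:5][c:4]([OH:6])c1`. OrbMol v2, a neural network potential, gave the numbers.

The forecaster pictured a relay of two protons through the pyridone, with that ring as a shuttle. To the forecaster the charge-separated reactants looked very unfavourable. The forecaster argued that the proton on N8 should be unusually acidic and that the alkoxide O9 should remain a strong base. It judged the cost of tautomerising the pyridone to be small beside the gain from neutralising the charges. The forecaster inferred a figure for the barrier from these charges. It expected an early, concerted and asynchronous transition state. The forecaster reasoned that H5 should run ahead of H8. That would leave the ring with pyridonate character, which would then pull H8 off N8. It expected N8-H8 to be stretched moderately at the transition state. It also expected H8-O6 to be compressed but to stay longer than N8-H8.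

Three things have to be known to test all this: how high the barrier is, how long N8-H8 is at the saddle point, and how long H8-O6 is there.

The reaction is a proton relay through 2-pyridone that turns a zwitterionic tetrahedral adduct into the neutral one. Two bonds form, O9-H5 and H8-O6, and two break, N8-H8 and N5-H5.

The setting, unless another is named: electronic energy, OrbMol v2, the gas phase, with a barrier measured from the minimum at the reactant end of the path; at that end the molecules lie together as one complex.

What separates the two sides in energy? The step comes with a -2.3 kcal/mol reaction energy, between the minima at the two ends of the path. Only one starting conformer was followed. And how high is the barrier? The calculation finds a barrier of 3.3 kcal/mol. The blind forecast of 2.5 kcal/mol for the barrier came out 0.8 kcal/mol too low, which counts as a hit. For this class the saddle point is lowered by three tenths of a kcal/mol to match DFT.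

Next, where do the protons stand? Begin with H5, which sits on N5 in the reactant and on O9 in the product. The reactant shows an N5-H5 distance of 1.06 Å at the reactant end of the path. The product shows an O9-H5 distance of 0.99 Å at the product end of the path. And the picture between them? The saddle point shows an N5-H5 distance of 1.34 Å at the transition state and an O9-H5 distance of 1.16 Å.

Lengths alone leave open how much of each bond is present. GFN2-xTB supplied the Wiberg bond orders. For these two bonds the transition state has an N5-H5 bond order of 0.38 at the transition state and an O9-H5 bond order of 0.49. What of the carbon-oxygen bond of the pyridone? The saddle point has an O6-C4 bond order of 1.38.

Now H8, which sits on N8 in the reactant and on O6 in the product. Its two bonds at the transition state carry an N8-H8 bond order of 0.70 at the transition state and an H8-O6 bond order of 0.19.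

How long is N8-H8? The reactant has an N8-H8 distance of 1.04 Å at the reactant end of the path, and the optimised saddle point has an N8-H8 distance of 1.09 Å at the transition state. The forecast of 1.20 Å for N8-H8 came out 0.11 Å too long.

That leaves H8-O6. The product has an H8-O6 distance of 1.01 Å at the product end of the path, and the transition state has an H8-O6 distance of 1.49 Å at the transition state. The forecast of 1.35 Å for H8-O6 came out 0.14 Å too short. The potential stands in for ωB97M-V/def2-TZVPD.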